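`O=c1o[cH:6][cH:8][cH:3][c:4]1Cl.[CH:5]#[CH:7]`

One group changes: the hydrogen on alkyne carbon C5 is replaced by a dimethoxyboryl group, taking the plain alkyne `C#C` to `C#CB(OC)OC`. The ring partner stays the same in both reactions, and its labelled form is `O=c1o[cH:6][cH:8][cH:3][c:4]1Cl`. Written out for the dimethoxyboryl member, the reaction is `O=c1o[cH:6][cH:8][cH:3][c:4]1Cl.COB(OC)[C:5]#[CH:7]>>COB(OC)[C:5]1=[CH:7][C@@H:6]2OC(=O)[C@@:4]1(Cl)[CH:3]=[CH:8]2`.

Start with the drawing. The ring partner is a six-membered ring holding one oxygen, with chlorine on C4, and C6 is the ring carbon bonded to that oxygen. The alkyne offers its two carbons, C5 and C7. Two bonds form: C4-C5 and C6-C7. The new group therefore sits directly on an atom that gains a bond, and the hydrogen member has a plain hydrogen in that spot. In the product, the old ring is bridged and C3-C8 rises to a double bond, while C5-C7 drops from a triple to a double bond, and C3-C4 and C6-C8 drop to single bonds.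

That leaves three things to ask. How high is the barrier in each member? What happens to the bond at C5, and to the one at C7? How evenly do the two bonds come in?

Take the barrier. Unless something else is named, an energy here is an electronic energy at ωB97M-V/def2-TZVP on geometries from B3LYP-D3(BJ)/def2-SVP in the gas phase, and a barrier is counted from the separated molecules. Going from the hydrogen member to the dimethoxyboryl member lowers the barrier in electronic energy above the separated molecules at ωB97M-V/def2-TZVP//B3LYP-D3(BJ)/def2-SVP in the gas phase by 3.4 kcal/mol, from 21.9 kcal/mol to 18.5 kcal/mol.

Now to the two transition states, where a chemist wants to see how each bond is getting on. By bond order is meant the Wiberg bond order in the IAO basis, at B3LYP-D3(BJ)/def2-SVP. The group stands on C5. The bond to look at next is C4-C5. C4-C5 at the transition state of the dimethoxyboryl member, 2.59 Å, is longer than that bond at the transition state of the hydrogen member, 2.28 Å. Then comes the bond at the other alkyne carbon. C6-C7 at the transition state of the dimethoxyboryl member, 1.96 Å, is shorter than that bond at the transition state of the hydrogen member, 2.14 Å.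

Which of the two new bonds has come further in the dimethoxyboryl member? At the transition state of the dimethoxyboryl member, C6-C7 is further along than C4-C5. The hydrogen member has its own pair of distances: C6-C7 at the transition state of the hydrogen member, 2.14 Å, is shorter than C4-C5, 2.28 Å.

How far have the two bonds come on average? The mean share of their change in bond order that the two forming bonds have made at the transition state of the hydrogen member, 34%, and that at the transition state of the dimethoxyboryl member, 35%, are about the same. On the position along the path, the transition state is early in both members. And how evenly do they change? The synchronicity at the transition state of the dimethoxyboryl member, 0.63, is smaller than that at the transition state of the hydrogen member, 0.89.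

Next, the place where the step ends. The reaction energy in electronic energy between the separate, relaxed molecules of the two sides at ωB97M-V/def2-TZVP//B3LYP-D3(BJ)/def2-SVP in the gas phase for the dimethoxyboryl member, -34.4 kcal/mol, is higher than that for the hydrogen member, -39.1 kcal/mol. For a second reading of the two barriers, the barrier in electronic energy above the separated molecules at B3LYP-D3(BJ)/def2-SVP in the gas phase for the hydrogen member, 17.9 kcal/mol, is higher than that for the dimethoxyboryl member, 11.8 kcal/mol.

Does the barrier go along with the C4-C5 distance at the transition state?

In this pair the lower barrier in electronic energy above the separated molecules at ωB97M-V/def2-TZVP//B3LYP-D3(BJ)/def2-SVP in the gas phase goes with the longer C4-C5 distance at the transition state.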